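The bonds to be made and broken are named by the atom labels of `C[CH3:8].O=[C:7](O)[NH2:4]>>C[CH2:8][C:7](=O)O.[NH3:4]`. The bonds that change in this step: a carbon-carbon bond forms, a hydrogen-nitrogen bond forms, a carbon-hydrogen bond breaks and a carbon-nitrogen bond breaks; the members of its class, steps that start from two molecules, drawn from a public data set and recomputed here, share this pattern. Membership goes by the changing bonds and by which of them share an atom, not by what else the molecules bear; the largest member has 10 non-hydrogen atoms. C8-C7 and H8-N4 have to form, and C8-H8 and C7-N4 have to break. The first molecule is ethane, whose labelled carbon C8 carries H8, two further hydrogens and an unlabelled methyl group. The second is carbamic acid, in which the carbonyl carbon C7 bears a doubly bonded oxygen, a hydroxyl group and the amino nitrogen N4. N4 carries two hydrogens beside C7. Both C8 and N4 are neutral as drawn, and neither molecule holds a ring. H8 is the atom that changes partner between the two molecules: it leaves C8 and ends on N4. C7 trades N4 for C8 in the same step. At the saddle point the reacting atoms C8, H8, N4 and C7 form a ring of four atoms. The new C8-C7 bond gives propanoic acid, in which C8 bears the carboxyl carbon C7 where H8 stood. The new H8-N4 bond gives ammonia, in which N4 bears three hydrogens and no carbon. The geometries come from B3LYP-D3(BJ)/def2-SVP; the barriers, electronic energies in the gas phase, count from the separated molecules. Between B3LYP/def2-SVP and B3LYP-D3(BJ)/def2-SVP this step's barrier moves by -4.7 kcal/mol: from 86.3 kcal/mol to 81.6 kcal/mol. Eight of ten of the 130 steps of its class computed alike show a move between -7.7 kcal/mol and -4.8 kcal/mol, with a median of -6.1 kcal/mol: this step lies over the upper end of that span. Take the barrier at B3LYP/def2-SVP of a next step computed alike and add the median of its class; the barrier at B3LYP-D3(BJ)/def2-SVP should lie within 1.6 kcal/mol of that: of the steps counted, eight of ten or more bear that out. With nothing added this step's barriers at B3LYP/def2-SVP and at B3LYP-D3(BJ)/def2-SVP lie 4.7 kcal/mol apart; once the median is added the distance is 1.4 kcal/mol (the sum: 80.2 kcal/mol): within the allowance; that allowance is the span's longer side from the median: a step can lie beyond the end nearer the median and within the allowance. This step is one of the 130 steps counted.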